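`Cl[C:8]([CH:9]=[CH2:4])=[CH2:5].CC(=O)/[CH:2]=[CH:1]/Cl`

Ring where the bonds change: six reacting atoms, running C1, C2, C5, C8, C9, C4 and back to C1. Four of them come from the diene, `Cl[C:8]([CH:9]=[CH2:4])=[CH2:5]`, and two from the alkene, `CC(=O)/[CH:2]=[CH:1]/Cl`.

The diene first. It is a four-carbon chain, C5, C8, C9, C4 in that order, with two double bonds. C4 and C5 are its methylene ends, C8 and C9 its inner carbons. Its one substituent is a chlorine on C8; C9 carries a hydrogen.

Then the alkene. Only C1 and C2 are in play, joined by an (E) double bond. C1 carries a chlorine and a hydrogen. C2 carries a hydrogen and an acetyl group, so a carbonyl carbon sits right next to a reacting atom, outside the ring of six. The methyl group and the oxygen of the acetyl group are in none of the bond changes.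

Now what happens. C4-C1 forms, joining the methylene end beside C9 to the chlorine-bearing alkene carbon. C5-C2 forms, joining the methylene end beside C8 to the acetyl-bearing carbon. In the same step C9-C8 rises to a double bond, C4-C9 drops to a single bond, C8-C5 drops to a single bond and C1-C2 drops to a single bond. Nothing breaks outright. The path taken here is the exo one, with the diene s-cis.

The product is `CC(=O)[C@@H:2]1[CH2:5][C:8](Cl)=[CH:9][CH2:4][C@H:1]1Cl`, a cyclohexene with one six-membered carbon ring. Its double bond lies between the former inner carbons of the diene, with the chlorine still on C8 and the hydrogen on C9. C4 and C5 are now ring methylene carbons. C1 keeps its chlorine and C2 its acetyl group, on neighbouring saturated ring carbons, each drawn with a defined configuration. C5 alone separates C2 from C8.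

50 reactions that we have computed ourselves make up a card of this reaction's class: each, as drawn, a Diels-Alder reaction, each with a path that joins its two ends; all of them are computed here along the path that puts the dienophile's carbonyl, cyano or nitro group exo (away from the diene's inner carbons) and places the carbon that bears it 1,3 to the diene's substituted carbon on the new ring, and pair a 2-substituted open-chain diene with an (E)-1,2-disubstituted alkene. Energies are electronic energies at ωB97M-V/def2-TZVP//B3LYP-D3(BJ)/def2-SVP in the gas phase; a barrier counts from the separated molecules. On the card the middle eight tenths of the barriers run from 16.4 kcal/mol to 24.2 kcal/mol, around a median of 19.4 kcal/mol. The card's test on itself: each member is left out in turn and given the median of the others; the mean absolute error is 2.6 kcal/mol, and 54% of the estimates lie within two kcal/mol. Made without this reaction, the estimate is 19.4 kcal/mol. The calculation gives a barrier of 18.2 kcal/mol. This barrier lies inside the span in which eight of ten of the card's barriers lie. At 1.2 kcal/mol too high, the estimate's miss is smaller than the card's mean error of 2.6 kcal/mol. At the saddle point, C4-C1: between 2.07 Å and 2.18 Å in eight of ten of the card's reactions, 2.13 Å by the card's estimate, 2.13 Å in the calculation; C5-C2: between 2.26 Å and 2.47 Å in eight of ten of the card's reactions, 2.38 Å by the card's estimate, 2.39 Å in the calculation. As judged by how far its bonds have changed, the saddle point is early.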